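Bonds to make, read off `[CH2:9]=[S+:5][O-:7].Fc1c(F)c(F)c([C:4]#[CH:3])c(F)c1F>>Fc1c(F)c(F)c([C:4]2=[CH:3][O:7][S:5][CH2:9]2)c(F)c1F`: C9-C4 and O7-C3. Nothing breaks outright in this drawing; the remaining changes happen in bonds whose atoms stay joined.

As drawn, from left to right, this step is a 1,3-dipolar cycloaddition of a sulfine (a thiocarbonyl oxide) to an alkyne.

Start with the sulfine, `[CH2:9]=[S+:5][O-:7]`. It is a chain of three heavy atoms: methylene carbon C9, sulfur S5 in the middle, oxygen O7 at the end. C9 carries two hydrogens and a double bond to S5. S5 carries the formal plus charge and O7 the formal minus. Nothing else is attached here, so the sulfine brings no substituent beyond those two hydrogens.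

Now the alkyne, `[CH:3]#[C:4]c1c(F)c(F)c(F)c(F)c1F`. Its triple bond is C4-C3, and it is terminal: C3 bears one hydrogen. C4 bears a benzene ring whose other five positions all carry fluorine, a pentafluorophenyl group.

The pairing as drawn: the methylene end C9 joins C4, the carbon bearing the fluorinated ring, and the oxygen end O7 joins C3, the carbon bearing the hydrogen. C9-S5 drops to a single bond. C4-C3 goes from triple to double. S5-O7 is drawn as a single bond on both sides of the arrow.

The product is `Fc1c(F)c(F)c([C:4]2=[CH:3][O:7][S:5][CH2:9]2)c(F)c1F`. What is new in it is a ring closed through C4, C3, O7, S5 and C9, with both formal charges gone. C4 now bears the fluorinated ring and C9, C3 bears its hydrogen and O7, and C9 is a ring methylene between S5 and C4.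

B3LYP-D3(BJ)/def2-SVP, gas phase, for energies, geometries and harmonic frequencies alike; in this class two molecules meet at the saddle point, and both barriers count from the separated molecules. The energy that vibrations keep at absolute zero, the zero-point energy, differs between starting point and saddle point: that difference is added. A correction of +1.1 kcal/mol leads from 12.1 kcal/mol in electronic energy to 13.2 kcal/mol with zero-point energy. 615 reactions of the class are counted: their median correction is +1.0 kcal/mol, and four of five run from +0.7 kcal/mol to +1.3 kcal/mol. Adding 1.0 kcal/mol to the electronic barrier of each of these reactions gave the one with zero-point energy to within 0.3 kcal/mol in at least four cases in five: the margin to keep. For this reaction the sum is 13.1 kcal/mol, the computed barrier 13.2 kcal/mol: a gap of 0.1 kcal/mol, inside the margin. Oxidised sulfur needs a larger basis than def2-SVP. With the geometries unchanged, a better level, ωB97M-V/def2-TZVP, gives this step an electronic barrier of 22.7 kcal/mol.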